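As drawn, the nitrone `C/[CH:8]=[N+:6](/C)[O-:1]` carries a methyl group on C8 and a further methyl group on N6, which bears the formal positive charge, while O1 bears the formal negative charge. The alkyne `c1coc([C:9]#[CH:5])c1` has a terminal carbon C5 with one hydrogen, and its internal carbon C9 carries a furyl ring. Two modes of union are open to this pair, and they differ in which alkyne carbon meets which end of the nitrone. On the path named substituted carbon at oxygen, C8-C5 forms and O1-C9 forms, as in `C/[CH:8]=[N+:6](/C)[O-:1].c1coc([C:9]#[CH:5])c1>>C[C@@H:8]1[N:6](C)[O:1][C:9](c2ccco2)=[CH:5]1`, and the furyl ring stands on the carbon joined to O1 in `C[C@H:8]1[CH:5]=[C:9](c2ccco2)[O:1][N:6]1C`. On the path named substituted carbon at carbon, C8-C9 forms and O1-C5 forms, as in `C/[CH:8]=[N+:6](/C)[O-:1].c1coc([C:9]#[CH:5])c1>>C[C@H:8]1[N:6](C)[O:1][CH:5]=[C:9]1c1ccco1`, and the furyl ring stands on the carbon joined to C8 in `C[C@@H:8]1[C:9](c2ccco2)=[CH:5][O:1][N:6]1C`. In either product C8-N6 drops to a single bond, C5-C9 drops from a triple to a double bond, and a five-membered ring closes through N6 and O1.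

The forecaster reasoned that O1 would be the nucleophilic end of the dipole and C8 its electrophilic end. It reasoned that the exposed alkyne carbon C5 would carry the larger share of the frontier density. The matched pairing would then join C8 to C5 and O1 to C9. The forecaster thought that joining C8 to C9 would press the furyl-bearing carbon against a nitrone carbon already carrying a methyl group, with a poorer electronic match between the termini. It argued that the furyl ring would raise the density at C5 and make C9 the better partner for the oxygen. The forecaster expected that the substituted carbon at oxygen path would have the lower barrier, and it guessed a definite size for the gap.

The level is ωB97M-V/def2-TZVP//B3LYP-D3(BJ)/def2-SVP in the gas phase, the energies are given in electronic energy and a barrier is counted from the separated molecules, unless something else is named. On the ordering of the two paths, the blind forecast that the substituted carbon at oxygen path would have the lower barrier does not hold: the barrier in electronic energy above the separated molecules at ωB97M-V/def2-TZVP//B3LYP-D3(BJ)/def2-SVP in the gas phase on the substituted carbon at carbon path, 11.6 kcal/mol, is lower than that on the substituted carbon at oxygen path, 14.6 kcal/mol. The blind forecast of 2.5 kcal/mol for the gap by which the substituted carbon at oxygen path would lie below the other, both barriers taken in electronic energy above the separated molecules at ωB97M-V/def2-TZVP//B3LYP-D3(BJ)/def2-SVP in the gas phase, came out 5.5 kcal/mol too large. The substituted carbon at carbon path is favoured over the substituted carbon at oxygen path, of the paths computed, and the barrier in electronic energy above the separated molecules at ωB97M-V/def2-TZVP//B3LYP-D3(BJ)/def2-SVP in the gas phase of the substituted carbon at carbon path lies 3.0 kcal/mol below that of the substituted carbon at oxygen path. On the product side, the reaction energy in electronic energy between the separate, relaxed molecules of the two sides at ωB97M-V/def2-TZVP//B3LYP-D3(BJ)/def2-SVP in the gas phase on the substituted carbon at carbon path, -51.1 kcal/mol, is lower than that on the substituted carbon at oxygen path, -48.8 kcal/mol.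

How far have the new bonds come at each transition state? The bond orders are of Wiberg's kind, in the IAO basis and the charges are IAO charges, at B3LYP-D3(BJ)/def2-SVP. C8-C5 stands at 37% of its change in bond order at the transition state of the substituted carbon at oxygen path, and O1-C9 stands at 22% of its change in bond order. Put as a sequence, C8-C5 is further along than O1-C9 at the transition state of the substituted carbon at oxygen path. C8-C9 stands at 29% of its change in bond order at the transition state of the substituted carbon at carbon path, and O1-C5 stands at 32% of its change in bond order. At the transition state of the substituted carbon at carbon path, O1-C5 and C8-C9 are about equally far along. Along the reaction path, the transition state is early in both paths.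

The charges on the reacting atoms come next, beginning with the nitrone atoms. For the carbon end, the charge on C8 at the transition state of the substituted carbon at oxygen path, -0.02 e, and that at the transition state of the substituted carbon at carbon path, -0.01 e, are about the same. The oxygen end gives a second comparison: the charge on O1 at the transition state of the substituted carbon at oxygen path, -0.45 e, is more negative than that at the transition state of the substituted carbon at carbon path, -0.42 e. The alkyne carbons remain. One saddle point carries -0.24 e on C5 at the transition state of the substituted carbon at oxygen path beside -0.02 e on C9. Its counterpart carries -0.14 e on C9 at the transition state of the substituted carbon at carbon path beside -0.14 e on C5.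

One further pair of barriers remains: the barrier in electronic energy above the separated molecules at B3LYP-D3(BJ)/def2-SVP in the gas phase on the substituted carbon at oxygen path, 8.8 kcal/mol, is higher than that on the substituted carbon at carbon path, 6.4 kcal/mol.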